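Question: for the step `C[C:1](C(F)(F)F)=[CH2:6].Fc1c(F)c(F)c([C:4](=[O:9])[O:8][OH:5])c(F)c1F>>C[C@@:1]1(C(F)(F)F)[CH2:6][O:5]1.Fc1c(F)c(F)c([C:4]([OH:9])=[O:8])c(F)c1F`, follow the path from the reactant end onward, and state where the transition state lies and in what sequence the bonds change.

C1 carries a methyl group and a trifluoromethyl group, and C6 is the methylene end of the double bond to C1. In the other molecule, O5 bears H5 and is joined to O8. O8 sits on C4, the carbonyl carbon, which also carries O9 and a pentafluorophenyl ring. The step drawn here, read from left to right, is an epoxidation of an alkene by a peracid (the Prilezhaev reaction). As drawn, C6-O5, C1-O5 and H5-O9 form, while O5-H5 and O5-O8 break.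

From these structures, the trifluoromethyl group on C1 should make the double bond less nucleophilic and raise the barrier. The methyl group on C1 should compensate in part. The pentafluorophenyl ring should make the peroxide oxygen more electrophilic and bring the barrier down. The forecaster judged that the barrier would come from a balance of these effects. The forecaster reasoned that O5-O8 cleavage and the two forming carbon-oxygen bonds would set the pace, and that the proton shift would be a consequence. O5-O8 was expected to change before O5-H5. The forecaster expected the transition state to be central. The forecaster concluded that the path would run in two stages through a single transition state, with the proton transfer lagging.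

Energies and bond orders come next. What follows is electronic energy at B3LYP-D3(BJ)/def2-SVP in the gas phase wherever nothing else is named, with each barrier counted from the complex of the two partners. The bond orders are of Wiberg's kind, in the IAO basis.

Where does the transition state lie? The transition state lies at 40% of the stretch of the path in which the bonds change. The bonds to read there are those around O5 and the one from H5 to O9: at 40% of the stretch of the path in which the bonds change the electronic energy at B3LYP-D3(BJ)/def2-SVP in the gas phase is 21.7 kcal/mol above the complex of the two partners, with C6-O5 at 2.02 Å (bond order 0.35), C1-O5 at 2.08 Å (0.29), H5-O9 at 1.62 Å (0.16), O5-H5 at 1.01 Å (0.70), O5-O8 at 1.84 Å (0.51). The climb to this saddle point comes out as a barrier of 29.0 kcal/mol in electronic energy above the complex of the two partners at ωB97M-V/def2-TZVP//B3LYP-D3(BJ)/def2-SVP in the gas phase. Beside it stands a barrier of 21.7 kcal/mol in electronic energy above the complex of the two partners at B3LYP-D3(BJ)/def2-SVP in the gas phase. The blind forecast of 17.0 kcal/mol for the barrier in electronic energy above the complex of the two partners at B3LYP-D3(BJ)/def2-SVP in the gas phase was 4.7 kcal/mol too low. Now the position of the saddle point: the blind forecast that the transition state would be central does not hold: the several forming and breaking bonds have made 28% of their change in bond order at the transition state, on average: by that measure (under 40% early, over 60% late) it is early; where it lies on the way, in per cent of the stretch, is another measure.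

Do the bonds change together or one after the other? The blind forecast that O5-O8 would change before O5-H5 along the path holds: along the path O5-O8 changes before O5-H5. O5-O8 reaches half of its change at 42% of the stretch of the path in which the bonds change, and O5-H5 reaches half of its change at 82% of that stretch. For the proton, along the path H5-O9 and O5-H5 change together. On the shape of the path, the blind forecast that the path would run in two stages does not hold: the path has a single stage.

Further on, the atoms to read are H5, O5 and O9: at 99% of the stretch of the path in which the bonds change the electronic energy at B3LYP-D3(BJ)/def2-SVP in the gas phase is 26.7 kcal/mol below the complex of the two partners, with C6-O5 at 1.53 Å (bond order 0.90), C1-O5 at 1.62 Å (0.82), H5-O9 at 1.01 Å (0.69), O5-H5 at 1.59 Å (0.16), O5-O8 at 2.30 Å (0.02). The point at 99% of that stretch is not the path's end: its energy stands 26.6 kcal/mol above the minimum at the product end of the path. The calculation gives a -53.3 kcal/mol reaction energy in electronic energy between the minima at the two ends of the path at B3LYP-D3(BJ)/def2-SVP in the gas phase.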